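Which bonds have to be made and broken in `CC(=O)[C:3]#[N+:1][O-:5].CCOC(=O)[C:8]#[CH:2]>>CCOC(=O)[c:8]1[c:3](C(C)=O)[n:1][o:5][cH:2]1`? The step drawn here, read from left to right, is a 1,3-dipolar cycloaddition of a nitrile oxide to an alkyne.

Two bonds form, C3-C8 and O5-C2, and you can find both by looking at the ends of the two molecules. Take the left-hand molecule. Its reacting part is a chain of three atoms, C3, N1 and O5: C3 is tied to N1 by a triple bond, N1 carries a formal positive charge, and O5, on a single bond to N1, carries a formal negative charge. What sits on C3? An acetyl group, joined through its carbonyl carbon. Now the right-hand molecule, ethyl propiolate. Its triple bond runs between C8 and C2. C8 bears the ethyl ester group, joined through the ester's carbonyl carbon, and C2 bears a hydrogen, so this is a terminal alkyne. Which end meets which? As drawn, C3 pairs with C8, the carbon carrying the ester, and O5 pairs with C2, the carbon carrying the hydrogen. And what has to be broken? Nothing outright, as drawn. Two triple bonds become double bonds instead: C3-N1 drops to a double bond, and C8-C2 drops to a double bond. At the saddle point the reacting atoms form a ring of five atoms. The product has a new five-membered ring, closed by C3-C8 and O5-C2, in which the acetyl group on C3 and the ester on C8 stand on neighbouring carbons, C2 keeps its hydrogen, and the formal charges on N1 and O5 are gone.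

Electronic energies in the gas phase, barriers from the separated molecules; both levels on geometries from B3LYP-D3(BJ)/def2-SVP. From B3LYP-D3(BJ)/def2-SVP to B3LYP-D3(BJ)/def2-TZVP this step's barrier goes from 5.8 kcal/mol to 8.7 kcal/mol: by +2.9 kcal/mol. For that change the class's median is +2.8 kcal/mol over 107 steps computed alike; eight of ten lie between +2.2 kcal/mol and +3.7 kcal/mol; this step lies inside that span. Add the class's median to a barrier at B3LYP-D3(BJ)/def2-SVP: in eight of ten or more of these steps the sum lay within 0.9 kcal/mol of the barrier at B3LYP-D3(BJ)/def2-TZVP; on a next step of the class allow for as much. For this step too the sum came within the allowance: 8.6 kcal/mol, 0.1 kcal/mol from its barrier at B3LYP-D3(BJ)/def2-TZVP.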